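At the reactant end of the path stand two partners, the cyclohexadiene `CCCC1=CC=C(C)CC1` and the alkyne `C#C`, and the step as a whole is drawn as `CCC[C:5]1=[CH:10][CH:6]=[C:11](C)[CH2:8][CH2:3]1.[CH:4]#[CH:1]>>CCC[c:5]1[cH:10][cH:6][c:11](C)[cH:8][cH:3]1.[CH2:4]=[CH2:1]`. The step drawn here, read from left to right, is a transfer of two hydrogens from a cyclohexadiene to an alkyne, drawn as one step.

The six-membered ring of `CCC[C:5]1=[CH:10][CH:6]=[C:11](C)[CH2:8][CH2:3]1` carries a propyl group on C5 and a methyl group on C11, two atoms that stand opposite each other in the ring. Its double bonds lie between C5 and C10 and between C6 and C11, and the single bond C10-C6 links them. The other two ring atoms, C8 and C3, are saturated and bonded to each other. C8 carries H8 and C3 carries H3, so the two hydrogens that leave stand on neighbouring ring carbons. Each of these carbons keeps one further hydrogen. In `[CH:4]#[CH:1]`, a triple bond joins C4 and C1, and each of these carbons holds one hydrogen. Two bonds form, H8-C4 and H3-C1, and two break, H8-C8 and C3-H3. On the right of the drawing C4-C1 is a double bond, in `C=C`. Inside the ring, C8-C3, C3-C5, C8-C11 and C10-C6 gain double-bond character, and `CCC[c:5]1[cH:10][cH:6][c:11](C)[cH:8][cH:3]1` has no saturated ring atom left. The propyl and methyl groups stay on C5 and C11.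

Unless something else is named, an energy here is an electronic energy at B3LYP-D3(BJ)/def2-SVP in the gas phase and a barrier is counted from the complex of the two partners. By bond order is meant the Wiberg bond order in the IAO basis. The atoms to look at are H8, on C8, and H3, on C3, with C4 and C1 as the carbons that receive them. Once 6% of the stretch of the path in which the bonds change lies behind, the electronic energy at B3LYP-D3(BJ)/def2-SVP in the gas phase has come to 14.7 kcal/mol above the complex of the two partners; H8-C4 measures 1.91 Å (bond order 0.05), H3-C1 measures 1.90 Å (0.06), H8-C8 measures 1.10 Å (0.88), C3-H3 measures 1.10 Å (0.88).

Where does the transition state lie? The transition state lies at 49% of the stretch of the path in which the bonds change. How high does it stand? The calculation yields a 27.3 kcal/mol barrier in electronic energy above the complex of the two partners at B3LYP-D3(BJ)/def2-SVP in the gas phase. Right beside it stands a 36.9 kcal/mol barrier in electronic energy above the complex of the two partners at ωB97M-V/def2-TZVP//B3LYP-D3(BJ)/def2-SVP in the gas phase. How far have the four forming and breaking bonds come there? Early or late is judged here by the bond orders: on average the four forming and breaking bonds have come 34% of their way at the transition state (early under 40%, late over 60%), which makes it early; the place on the way, in per cent of the stretch, is a second measure. Which of the four stands ahead of the others at the transition state? At the transition state, H8-C4, H3-C1, H8-C8 and C3-H3 are about equally far along.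

Do H3-C1 and H8-C4 change at once or one after the other? Along the path H3-C1 and H8-C4 change together. And the two bonds that break, H8-C8 and C3-H3? Along the path H8-C8 and C3-H3 change together. Along the path the bonds change in one stage.

Once more H8 and H3 are the atoms to look at. Once 93% of the stretch of the path in which the bonds change lies behind, the electronic energy at B3LYP-D3(BJ)/def2-SVP in the gas phase has come to 27.3 kcal/mol below the complex of the two partners; H8-C4 measures 1.09 Å (bond order 0.89), H3-C1 measures 1.09 Å (0.89), H8-C8 measures 1.81 Å (0.06), C3-H3 measures 1.81 Å (0.06). The path goes on beyond the point at 93% of that stretch: the energy there is still 25.1 kcal/mol above the minimum at the product end of the path. The calculation gives a reaction energy of -52.4 kcal/mol in electronic energy between the minima at the two ends of the path at B3LYP-D3(BJ)/def2-SVP in the gas phase.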